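Let's start with what is drawn: `C/[CH:1]=[CH:4]/[CH:8]=[CH:7]/Cl.c1cc(C[CH:2]=[O:3])co1>>C[C@H:1]1[CH:4]=[CH:8][C@@H:7](Cl)[O:3][C@@H:2]1Cc1ccoc1`. On the open chain, C1 carries a methyl group and C7 carries a chlorine. Its double bonds are C1-C4 and C8-C7, joined through C4-C8. On the other molecule, C2 is the aldehyde carbon, double-bonded to O3, and a methylene group links C2 to a furan ring.

As drawn, from left to right, this step is a hetero-Diels-Alder reaction of a diene with a heterodienophile.

What must change? Two bonds form, C1-C2 and C7-O3. C4-C8 rises to a double bond, while C1-C4, C8-C7 and C2-O3 each drop to a single bond. At the transition state, which is exo, the reacting atoms form a ring of six atoms.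

What might you expect from these structures? The forecaster reasoned that an unactivated aliphatic aldehyde is a sluggish dienophile. It reasoned that a diene with substituents on both ends would pay a price in the compact cyclic transition state. So the forecaster expected a barrier above that of an activated cycloaddition. It argued that turning a carbon-oxygen pi bond and a carbon-carbon pi bond into two sigma bonds should release energy. It expected the loss of diene conjugation to stand against that gain. The forecaster concluded that the step should run downhill.

How high is the climb? Here the level is ωB97M-V/def2-TZVP//B3LYP-D3(BJ)/def2-SVP in the gas phase, energies are told in electronic energy and a barrier is measured from the separated molecules, save where something else is named. The calculation arrives at a 25.0 kcal/mol barrier at ωB97M-V/def2-TZVP//B3LYP-D3(BJ)/def2-SVP in the gas phase, in electronic energy, above the separated molecules. Concerning that height, the blind forecast of 27.0 kcal/mol for the barrier in electronic energy above the separated molecules at ωB97M-V/def2-TZVP//B3LYP-D3(BJ)/def2-SVP in the gas phase turned out 2.0 kcal/mol too high, which counts as a hit.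

Now move along the kinds of energy, and you meet a 27.2 kcal/mol barrier at ωB97M-V/def2-TZVP//B3LYP-D3(BJ)/def2-SVP in the gas phase, in electronic energy with zero-point energy, above the separated molecules. Enthalpy comes next, as a 26.2 kcal/mol barrier at ωB97M-V/def2-TZVP//B3LYP-D3(BJ)/def2-SVP in the gas phase, in enthalpy, above the separated molecules. And free energy? There you find a 41.1 kcal/mol barrier at ωB97M-V/def2-TZVP//B3LYP-D3(BJ)/def2-SVP in the gas phase, in free energy (harmonic, 1 atm), above the separated molecules. A separate treatment of the low modes gives a 41.8 kcal/mol barrier at ωB97M-V/def2-TZVP//B3LYP-D3(BJ)/def2-SVP in the gas phase, in free energy (low modes after Grimme, 1 atm), above the separated molecules.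

The standard state fixes the concentration of each dissolved species to which a free energy refers. Change it and you arrive at a 39.3 kcal/mol barrier at ωB97M-V/def2-TZVP//B3LYP-D3(BJ)/def2-SVP in the gas phase, in free energy (harmonic, 1 M), above the separated molecules. Treating the low modes once more gives a 39.9 kcal/mol barrier at ωB97M-V/def2-TZVP//B3LYP-D3(BJ)/def2-SVP in the gas phase, in free energy (low modes after Grimme, 1 M), above the separated molecules.

What about the method itself? On the geometries optimised at B3LYP-D3(BJ)/def2-SVP, the saddle point's and those of the minima on both sides, the barrier in electronic energy above the separated molecules in the gas phase comes to 19.9 kcal/mol at B3LYP-D3(BJ)/def2-SVP, 25.7 kcal/mol at M06-2X/def2-TZVP, 24.6 kcal/mol at ωB97X-D/6-311+G(d,p), 23.3 kcal/mol at ωB97X-D/def2-SVP and 25.0 kcal/mol at ωB97M-V/def2-TZVP. Take the shifts one at a time. Set against B3LYP-D3(BJ)/def2-SVP, M06-2X/def2-TZVP//B3LYP-D3(BJ)/def2-SVP raises the barrier, counted from the separated molecules, by 5.8 kcal/mol; both barriers are in electronic energy in the gas phase. Next, set against B3LYP-D3(BJ)/def2-SVP, ωB97X-D/6-311+G(d,p)//B3LYP-D3(BJ)/def2-SVP raises the barrier, counted from the separated molecules, by 4.7 kcal/mol; both barriers are in electronic energy in the gas phase. Then, set against B3LYP-D3(BJ)/def2-SVP, ωB97X-D/def2-SVP//B3LYP-D3(BJ)/def2-SVP raises the barrier, counted from the separated molecules, by 3.4 kcal/mol; both barriers are in electronic energy in the gas phase.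

And a continuum around the molecules? Going from the gas phase to a conductor-like polarizable continuum model of acetonitrile at B3LYP-D3(BJ)/def2-SVP, in electronic energy, raises the barrier, counted from the separated molecules, by 1.9 kcal/mol. Next in line, going from the gas phase to the SMD (solvation model based on density) continuum model of acetonitrile at B3LYP-D3(BJ)/def2-SVP, in electronic energy, raises the barrier, counted from the separated molecules, by 2.2 kcal/mol. Finally, going from the gas phase to the SMD (solvation model based on density) continuum model of toluene at B3LYP-D3(BJ)/def2-SVP, in electronic energy, raises the barrier, counted from the separated molecules, by 1.7 kcal/mol.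

Where does the step lead? The calculation reports a -32.3 kcal/mol reaction energy at ωB97M-V/def2-TZVP//B3LYP-D3(BJ)/def2-SVP in the gas phase, in electronic energy, between the separate, relaxed molecules of the two sides. The path shows a -28.8 kcal/mol reaction energy at ωB97M-V/def2-TZVP//B3LYP-D3(BJ)/def2-SVP in the gas phase, in electronic energy, between the minima at the two ends of the path. The optimising method gives a -26.3 kcal/mol reaction energy at B3LYP-D3(BJ)/def2-SVP in the gas phase, in electronic energy, between the minima at the two ends of the path. The blind forecast of -16.0 kcal/mol for the reaction energy in electronic energy between the separate, relaxed molecules of the two sides at ωB97M-V/def2-TZVP//B3LYP-D3(BJ)/def2-SVP in the gas phase turned out 16.3 kcal/mol too high.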